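`C[C:4](=[CH2:5])[CH2:1][C:3](C)(NO)[CH3:8]`

On C3 of the reactant sit a methyl group, the hydroxyamino group, the methyl carbon C8 and the methylene carbon C1, and C1 is joined to C4, which carries a further methyl group and a double bond to the methylene end C5: `C[C:4](=[CH2:5])[CH2:1][C:3](C)(NO)[CH3:8]>>C[C:4]([CH3:5])=[CH2:1].C[C:3](NO)=[CH2:8]`. A carbon-hydrogen bond forms, a carbon-carbon bond breaks, a carbon-hydrogen bond breaks, two carbon-carbon single bonds become double bonds and a carbon-carbon double bond becomes a single bond: this step and the other members of its class, steps that start from one molecule, taken from two public data sets and computed anew, share this pattern of bonds. In the steps of one class the same bonds change and the same ones share an atom; the members have at most 10 non-hydrogen atoms. The reactant is a single open-chain alkene with a hydroxylamine nitrogen on C3, and that nitrogen bears one hydrogen and a hydroxyl group. C3 carries no hydrogen of its own. H8 is one of the three hydrogens on C8, while C5 bears two hydrogens and no other substituent. The molecule comes apart into two at C3-C1, which breaks. C8-H8 breaks and C5-H8 forms, passing H8 from C8 to C5. C3-C8 rises to a double bond, C4-C1 rises to a double bond, and C5-C4 drops to a single bond. At the saddle point the reacting atoms form a ring of six atoms: H8, C8, C3, C1, C4 and C5. One product is isobutene, in which C5 is a methyl carbon bearing the former H8 and C1 is the new methylene end of the double bond to C4. The other is an alkene with C8 as its methylene end and C3 bearing the hydroxyamino group and a methyl group. Barriers from the minimum at the reactant end of the path, in electronic energy, in the gas phase, on geometries optimised at B3LYP-D3(BJ)/def2-SVP. 55.0 kcal/mol at B3LYP-D3(BJ)/def2-SVP, 62.0 kcal/mol at ωB97M-V/def2-TZVP: this step's barrier moves by +7.0 kcal/mol between the two. For that change the class's median is +6.9 kcal/mol over 50 steps computed alike; eight of ten lie between +5.2 kcal/mol and +10.1 kcal/mol; this step lies inside that span. For a next step computed alike expect the barrier at ωB97M-V/def2-TZVP within 3.2 kcal/mol of its barrier at B3LYP-D3(BJ)/def2-SVP plus the class's median: eight of ten or more of the counted steps lay inside. If nothing is added, this step's barrier at B3LYP-D3(BJ)/def2-SVP is 7.0 kcal/mol off the one at ωB97M-V/def2-TZVP; the class's median added gives a sum of 61.9 kcal/mol, 0.1 kcal/mol away: within the allowance. This step is itself among the 50 steps counted.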